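`CC(=O)[C:8]([C:10](C)=[O:5])=[C:2]=[O:7].CO[C:3]#[CH:1]`

Can you tell me how far along its path the saddle point of this step lies, and whether that goes with the other steps of its class?

Let us begin with the bonds that have to be made, O5-C3 and C2-C1, and read them off the reaction as drawn: `CC(=O)[C:8]([C:10](C)=[O:5])=[C:2]=[O:7].CO[C:3]#[CH:1]>>CO[c:3]1[o:5][c:10](C)[c:8](C(C)=O)[c:2](=[O:7])[cH:1]1`.

As drawn, from left to right, this step is a [4+2] cycloaddition of an alpha-oxoketene with an alkyne to a 4H-pyran-4-one.

Now take the two molecules atom by atom. One reactant, `CC(=O)[C:8]([C:10](C)=[O:5])=[C:2]=[O:7]`, is a ketene: C2 carries O7 by a double bond and is joined to C8 by another double bond. C8 is the carbon with the substituents, and it bears two acetyl groups. One of these is the reacting one, with C10 as its carbonyl carbon, O5 as its oxygen and a methyl group on C10. The other acetyl group carries no label and stays on C8 in the product. The other reactant, `CO[C:3]#[CH:1]`, is an alkyne with a triple bond between C3 and C1. C3 bears a methoxy group and C1 bears a hydrogen, so the two ends of the alkyne are different.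

The pairing of atoms is this: the acetyl oxygen O5 bonds to the methoxy-bearing carbon C3, and the ketene carbon C2 bonds to the hydrogen-bearing carbon C1. Those are the two new bonds, and nothing breaks as drawn. The rest of the change lies in bond orders. O5-C10 drops to a single bond. C10-C8 rises to a double bond. C8-C2 drops to a single bond. C3-C1, the triple bond of the alkyne, drops to a double bond.

Walk round the atoms and a six-membered ring closes: O5, C10, C8, C2, C1, C3, and back to O5. That ring is the product, `CO[c:3]1[o:5][c:10](C)[c:8](C(C)=O)[c:2](=[O:7])[cH:1]1`. Every one of its six ring atoms is a reacting atom. In it C3 carries the methoxy group and is bonded to the ring oxygen O5 and to C1, which keeps its hydrogen. C10 carries the methyl group, C8 carries the other acetyl group, and C2 holds O7 as the ring ketone, between C8 and C1.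

At B3LYP-D3(BJ)/def2-SVP in the gas phase: electronic energies, counted from the complex of the two partners; a bond's progress is the share made of its change in Wiberg bond order between the path's two ends. This step's barrier is 11.9 kcal/mol and its reaction energy -63.7 kcal/mol. The saddle point has O5-C3 at 2.62 Å (bond order 0.03) and C2-C1 at 2.10 Å (bond order 0.32). 15%: so far, on the mean, the two forming bonds have come at the saddle point; over 286 steps of the class, computed alike, the median is 24%, and the middle eight tenths run from 15% to 27%: this step lies at the lower edge of that span, within a point of its end. These steps split at their median reaction energy, -58.4 kcal/mol: the more downhill half has its saddle points at a median of 23%, the other half at 25%: in this class the bonds have come less far at the saddle points of the more downhill steps; this step is of the more downhill half. Three classes computed alike, in the order of their median reaction energies, each with that median and with the median of how far the bonds have come at its saddle points: this step's own class, 286 steps: -58.4 kcal/mol, 24%; 32 steps of the kind a cycloreversion of a primary ozonide to a carbonyl oxide and a carbonyl compound: -10.1 kcal/mol, 54%; 31 steps of the kind a 1,5-shift of a silyl group between the two oxygens of a silyl enol ether of a 1,3-dicarbonyl compound: +0.7 kcal/mol, 50%. Over the steps of this step's class the bond in O5-C3's place is the further along at the saddle point in 0 of every 100, the one in C2-C1's place in 66; in 34 the two are level or no call can be made; in this step C2-C1 is the further along. Eight of ten or more of the steps of this step's class keep within 9 points of its median; allow for as much on a next step of the class; less far the more downhill that next step is.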